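Which bonds are made and broken in `CC(=O)[C:2]#[N+:8][O-:1].CC(C)(Br)[CH:7]=[O:5]>>CC(=O)[C:2]1=[N:8][O:1][C@H:7](C(C)(C)Br)[O:5]1`, and what margin do I keep on a further step of this kind?

Two bonds have to be made, C2-O5 and O1-C7, and the drawing shows none broken outright. The step drawn here, read from left to right, is a 1,3-dipolar cycloaddition of a nitrile oxide to a carbonyl group. The nitrile oxide is the left-hand molecule: C2 carries an acetyl group and a triple bond to N8, N8 bears a formal plus charge, and O1, the terminal oxygen on N8, bears a formal minus charge. The carbonyl partner is an aldehyde: C7 carries one hydrogen, a double bond to O5, and a carbon that bears a bromine and two methyl groups. The product is a neutral ring of five atoms, running C2, N8, O1, C7, O5 and back to C2. In that ring C2-N8 is a double bond, where the nitrile oxide has a triple one, and O5-C7 drops to a single bond. C2 now holds the acetyl group, N8 and O5. C7 now holds its hydrogen, the bromine-bearing carbon, O1 and O5, and it is a stereocentre, drawn in one configuration. Both formal charges are gone.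

By reaction energy is meant the difference between the separate, relaxed molecules of the two sides; only the level of the energy changes: the geometries are those of B3LYP-D3(BJ)/def2-SVP; the energies are electronic, in the gas phase. For this step the calculation gives a reaction energy of -27.0 kcal/mol at B3LYP/def2-SVP and of -33.1 kcal/mol at B3LYP-D3(BJ)/def2-SVP; that is a shift of -6.1 kcal/mol. For this class (73 counted steps), the shift has a median of -5.1 kcal/mol, eight of ten from -5.7 kcal/mol to -4.2 kcal/mol; among those counted, this step lies under that span. As to a further step of the class, the class's rule gives its reaction energy at B3LYP-D3(BJ)/def2-SVP as the one at B3LYP/def2-SVP less 5.1 kcal/mol, usually to within 0.9 kcal/mol, as far as that span reaches from the median; such a margin covers the move from one level to the other and says nothing of the error left at the second. Worked on this step, -27.0 kcal/mol less 5.1 kcal/mol makes -32.1 kcal/mol; at B3LYP-D3(BJ)/def2-SVP the calculation gives -33.1 kcal/mol; 1.0 kcal/mol apart, outside the margin.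

How often such an estimate holds was counted on some computed cases of the class; for further cases it may hold less often.

With the geometries unchanged, a better level, ωB97M-V/def2-TZVP, gives this step a reaction energy of -41.8 kcal/mol.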